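Across `Br[C:5]#[N+:2][O-:6].COC[C:1](C(F)F)=[O:3]>>COC[C@@:1]1(C(F)F)[O:6][N:2]=[C:5](Br)[O:3]1`, two bonds have to be made, C5-O3 and O6-C1, and none has to be broken outright. As drawn, from left to right, this step is a 1,3-dipolar cycloaddition of a nitrile oxide to a carbonyl group. The nitrile oxide `[O-:6][N+:2]#[C:5]Br` is a chain of three atoms, C5, N2 and O6. C5 bears bromine as its one substituent and is joined to N2 by a triple bond; N2 carries a formal positive charge and O6 a formal negative charge, and O6-N2 is drawn as a single bond on both sides of the arrow. The other molecule, `COC[C:1](=[O:3])C(F)F`, is a ketone. Its carbonyl carbon C1 bears a methoxymethyl group and a difluoromethyl group, and its carbonyl oxygen O3 is bonded to C1 alone, by a double bond. The new bond C5-O3 joins the carbon end of the chain to the carbonyl oxygen, and the new bond O6-C1 joins the oxygen end of the chain to the carbonyl carbon. O3-C1 drops to a single bond, and C5-N2, triple in the nitrile oxide, is drawn as a double bond in the product. The carbon-bromine bond, the fluorines and the methoxy group stand outside the bonds that change. The product `COC[C@@:1]1(C(F)F)[O:6][N:2]=[C:5](Br)[O:3]1` holds a new five-membered ring of C1, O6, N2, C5 and O3, with two ring oxygens and one ring nitrogen. C1 now bears O3, O6 and its two side groups, which makes it a stereocentre, drawn with a single configuration; C5 bears bromine and is bonded to N2 and O3; the formal charges on N2 and O6 are gone. Barriers from the separated molecules, in electronic energy, in the gas phase, on geometries optimised at B3LYP-D3(BJ)/def2-SVP. 12.0 kcal/mol at M06-2X/def2-TZVP, 8.6 kcal/mol at ωB97M-V/def2-TZVP: this step's barrier moves by -3.4 kcal/mol between the two. Over 53 steps of the class, computed alike, that change has a median of -3.3 kcal/mol; its middle eight tenths run from -3.7 kcal/mol to -2.6 kcal/mol: this step lies inside that span. A next step of this class computed alike: its barrier at M06-2X/def2-TZVP plus the class's median, give or take 0.7 kcal/mol, is what to expect at ωB97M-V/def2-TZVP: it held in eight of ten or more of these steps. For this step the sum is 8.7 kcal/mol and the barrier at ωB97M-V/def2-TZVP 8.6 kcal/mol: 0.1 kcal/mol apart, within the allowance; taken as it is, the barrier at M06-2X/def2-TZVP misses that at ωB97M-V/def2-TZVP by 3.4 kcal/mol; this step is one of the 53 steps counted.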